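`C1CC[Se:2]C1.FC(F)(F)[C:4](=[O:7])[O:8][OH:9]`

Student: When the selenium takes on its new oxygen, what happens to the hydrogen on that oxygen?

Tutor: Which bonds around O9 have actually moved by the time the system crosses the transition state? Let us begin with the drawing, and keep your question open until the structures have had their say: `C1CC[Se:2]C1.FC(F)(F)[C:4](=[O:7])[O:8][OH:9]>>C1CC[Se:2](=[O:9])C1.FC(F)(F)[C:4]([OH:7])=[O:8]`.

As drawn, from left to right, this step is an oxidation of a selenide to the selenoxide by a peracid.

Partner A is `C1CC[Se:2]C1`, which bears Se2, and partner B is `[O:7]=[C:4]([O:8][OH:9])C(F)(F)F`, which bears H9, C4, O7, O8 and O9. In partner A, Se2 sits in a five-membered ring, joined to two ring carbons. In partner B, C4 bears the trifluoromethyl group, a double bond to O7 and a single bond to O8. O8 is joined to O9, and O9 carries H9. Now compare the two sides of the arrow. Two bonds form, Se2-O9 and H9-O7, and two break, O9-H9 and O9-O8. As drawn, O8-C4 rises to a double bond and C4-O7 drops to a single bond.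

Before we go on, a word on conventions: the charges are IAO charges and the bond orders are of Wiberg's kind, in the IAO basis, at B3LYP-D3(BJ)/def2-SVP. That leaves several things to ask. How stretched is each reacting bond at the saddle point? How far has each one come? Does H9 stay on O9 there, or has it started across to O7?

The optimised structure has lengths of 2.51 Å for Se2-O9 and 1.90 Å for H9-O7 and 0.99 Å for O9-H9 and 1.65 Å for O9-O8 at the transition state. For comparison, the path starts with O9-O8 at 1.42 Å at the reactant end of the path and O9-H9 at 1.00 Å.

Bond orders take us further. Se2-O9 has made 20% of its change in bond order at the transition state, and O9-O8 has made 29% of its change in bond order. On the hydrogen's side, H9-O7 has made 11% of its change in bond order, while O9-H9 has made -9% of its change in bond order.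

So here is the answer to your question: along the path O9-H9 lags behind O9-O8. As for the hydrogen's two bonds, along the path H9-O7 and O9-H9 change together.

Where does that place the saddle point as a whole? On average the four forming and breaking bonds stand at 13% of their change in bond order at the transition state, and this is an early transition state. The path has a single stage.

Which partner supplies the electrons? Partner A has given up 0.27 e of charge at the transition state, and partner B has taken up 0.27 e of charge at the transition state. On the selenium itself, the calculation goes from a charge of 0.11 e on Se2 at the reactant end of the path to a charge of 0.26 e on Se2 at the transition state. The frontier orbitals belong beside this: the gap from the HOMO of partner A to the LUMO of partner B at B3LYP-D3(BJ)/def2-SVP, 3.9 eV, is smaller than the gap from the HOMO of partner B to the LUMO of partner A at B3LYP-D3(BJ)/def2-SVP, 9.0 eV.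

What does it cost to bend each partner into shape, and how high is the pass? Energies enter here, and energies are given in electronic energy at M06-2X/def2-TZVP//B3LYP-D3(BJ)/def2-SVP in the gas phase and a barrier is counted from the complex of the two partners, unless something else is named. For the bending, the electronic distortion energy of partner A at B3LYP-D3(BJ)/def2-SVP in the gas phase, 0.2 kcal/mol, is smaller than that of partner B, 10.3 kcal/mol. Set against this cost is an electronic interaction energy of -15.6 kcal/mol between the two distorted partners at the transition state at B3LYP-D3(BJ)/def2-SVP in the gas phase.

The calculation places the pass at a 13.5 kcal/mol barrier at M06-2X/def2-TZVP//B3LYP-D3(BJ)/def2-SVP in the gas phase, in electronic energy, above the complex of the two partners. The computed path closes with a -46.5 kcal/mol reaction energy at M06-2X/def2-TZVP//B3LYP-D3(BJ)/def2-SVP in the gas phase, in electronic energy, between the minima at the two ends of the path. M06-2X/def2-TZVP puts the barriers of this class too high, and here B3LYP-D3(BJ)/def2-SVP happens to be the better guide: in the gas phase it gives this step an electronic barrier of 7.6 kcal/mol above the complex of the two partners.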